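Bonds to sort out in `CC[CH:3]=[N+:9]=[N-:1].CC[C:5](C)=[S:6]>>CC[C@H:3]1[N:9]=[N:1][C@:5](C)(CC)[S:6]1`: C3-S6 and N1-C5 have to form, and those two are the only new bonds. C3-N9 drops to a single bond, and S6-C5 drops to a single bond. N9-N1 is drawn double on both sides of the arrow, so the drawing gives it no change.

As drawn, from left to right, this step is a 1,3-dipolar cycloaddition of a diazo compound to a thiocarbonyl group.

Now the partners, one at a time. On the left stands the diazo compound `CC[CH:3]=[N+:9]=[N-:1]`. Its reacting part is a chain of three atoms, C3, N9 and N1, with a formal plus charge on N9 and a formal minus charge on N1. C3 is the carbon end of that chain and carries one hydrogen and an ethyl group. N1 is the terminal nitrogen and carries nothing else. On the right stands `CC[C:5](C)=[S:6]`, which holds the thiocarbonyl group. S6 is a terminal sulfur, bonded to C5 alone. C5 carries a methyl group and an ethyl group and has no hydrogen on it.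

Which end goes to which? As labelled, the carbon of the diazo compound takes the sulfur, giving C3-S6, and the terminal nitrogen takes the thiocarbonyl carbon, giving N1-C5. The central nitrogen N9 gains no new partner and stays between C3 and N1.

The product is `CC[C@H:3]1[N:9]=[N:1][C@:5](C)(CC)[S:6]1`. Walking round its ring gives C3, N9, N1, C5, S6 and back to C3, so S6 bridges the two carbons and the N9-N1 unit bridges them on the other side. The formal charges of the diazo unit are gone in this drawing. C3 now holds its hydrogen, its ethyl group, N9 and S6. C5 holds its methyl group, its ethyl group, N1 and S6, so it has four bonds to atoms other than hydrogen. Both C3 and C5 are drawn as stereocentres in the product.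

At the saddle point, the reacting atoms C3, N9, N1, C5 and S6 form a ring of five atoms.

Counted from the complex of the two partners, the energies are electronic, at B3LYP-D3(BJ)/def2-SVP in the gas phase; how far a bond has come is measured by the share made of its change in Wiberg bond order from end to end of the path. The barrier comes to 5.8 kcal/mol, the reaction energy to -26.7 kcal/mol. The saddle point has C3-S6 at 2.52 Å (bond order 0.29) and N1-C5 at 2.25 Å (bond order 0.29). There the two forming bonds have come 28% of their way on the mean; in its class, 49 steps computed alike, the median is 31% and eight of ten lie between 27% and 37%: this step lies at the lower edge of that span, within a point of its end. These steps split at their median reaction energy, -23.1 kcal/mol: the more downhill half has its saddle points at a median of 28%, the other half at 36%: in this class the bonds have come less far at the saddle points of the more downhill steps; this step is of the more downhill half. Its class beside two others computed alike, in the order of their median reaction energies; each gives that median and the median of how far the bonds have come at the saddle points: an allylboration of an aldehyde, 88 steps: -35.9 kcal/mol, 38%; this step's class, 49 steps: -23.1 kcal/mol, 31%; a four-centre elimination of a hydrogen halide, 60 steps: +14.1 kcal/mol, 50%. A next step of this step's class has 6 points to allow for around the class's median: eight of ten or more of its steps keep within that; less far the more downhill that next step is. For steps of this kind the more reliable ωB97M-V/def2-TZVP puts the reaction energy about 8 kcal/mol lower than B3LYP-D3(BJ)/def2-SVP does, which would make it about -35 kcal/mol for this step. At ωB97M-V/def2-TZVP the median reaction energy for this step's class would be about -31 kcal/mol in place of -23.1 kcal/mol.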